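Bonds to track in `CC(C)(F)[CH:5]=[O+:4][BH3-:1]>>CC(C)(F)[CH2:5][O:4][BH2:1]`: H1-C5 and B1-H1. As drawn, from left to right, this step is a hydride shift from boron to carbon in the Lewis adduct of a borane and a carbonyl compound.

Left side: B1 carries three hydrogens, H1 among them, plus a formal negative charge, and it is bound to O4, which has the formal positive charge. O4 is double-bonded to C5. C5 holds one hydrogen and one further carbon, and that carbon bears a fluorine and two methyl groups. Right side: a neutral molecule, its formal charges gone. H1-C5 is the new bond, and B1-H1 is lost. C5-O4 drops to a single bond. B1 is left with two hydrogens, and O4 is now a neutral oxygen between B1 and C5. C5 carries two hydrogens, the former H1 and the one it had, beside the carbon with the fluorine.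

All energies are electronic energies in the gas phase; a reaction energy is the difference between the reactant and the product, each at its lowest located minimum; the geometries come from B3LYP-D3(BJ)/def2-SVP and stay the same at both levels. This step's reaction energy is -42.3 kcal/mol at B3LYP-D3(BJ)/def2-SVP and -40.6 kcal/mol at B3LYP-D3(BJ)/def2-TZVP; the shift is +1.7 kcal/mol. For this class (253 counted steps), shifts run from +0.3 kcal/mol to +1.5 kcal/mol in eight cases of ten, with a median of +1.1 kcal/mol; this step is among those counted and lies over that span. With a further step of this class in hand, its reaction energy at B3LYP-D3(BJ)/def2-SVP plus 1.1 kcal/mol stands for the one at B3LYP-D3(BJ)/def2-TZVP, usually to within 0.8 kcal/mol, as far as that span reaches from the median; the margin tells how well the one level can stand in for the other in this class, not how accurate either is. On this step: -42.3 kcal/mol plus 1.1 kcal/mol gives -41.2 kcal/mol; the value computed at B3LYP-D3(BJ)/def2-TZVP is -40.6 kcal/mol; the difference, 0.6 kcal/mol, is inside the margin; a step beyond the span's end nearer the median can still lie inside the margin, which is the span's longer side.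

How often such an estimate holds was counted on some computed cases of the class; for further cases it may hold less often.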